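I start with what the forecaster could see. It had the structures and the bonds that change. It had no computed number of any kind: no energy, no length, no bond order. So I read the drawing the same way.

The step as drawn is `N#CC[N:6]=[N+:9]=[N-:1].COC(OC)[C:7]#[C:4]C>>COC(OC)[c:7]1[n:1][n:9][n:6](CC#N)[c:4]1C`. As drawn, from left to right, this step is a 1,3-dipolar cycloaddition of an azide to an alkyne. Partner A is `N#CC[N:6]=[N+:9]=[N-:1]`, which bears N1, N6 and N9, and partner B is `C[C:4]#[C:7]C(OC)OC`, which bears C4 and C7.

I go through the atoms one at a time. Partner A ends in a chain of three nitrogens. N6 carries the cyanomethyl group. N9 is the middle nitrogen, with a formal positive charge. N1 is the terminal nitrogen, with a formal negative charge. Partner B has a triple bond between C4 and C7. C4 carries a methyl group. C7 carries a dimethoxymethyl group. Now the product. N6-C4 forms and N1-C7 forms, and I count two new bonds. The drawn ring has five atoms: N1, N9, N6, C4 and C7. Every substituent stays where it was.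

Now the forecaster's line of thought. The forecaster reasoned that the cyanomethyl group would draw electron density from the azide. It judged that neither partner would be strongly polarized. It expected no strong frontier-orbital match. The forecaster thought the two alkyne substituents would add some cost at the transition state. From all this the forecaster inferred a figure for the barrier above the complex of the two partners.

Then the geometry. The forecaster mistook N1 for the more nucleophilic end, which in an azide is the substituted nitrogen, here N6. It expected C7 to be the slightly more electrophilic alkyne carbon, which is probably mistaken too, as the substituents point to C4. The forecaster thought N1-C7 should therefore be more advanced than N6-C4. It argued that the cyanomethyl group on N6 and the methyl group on C4 would delay N6-C4. It inferred a distance for each forming bond. The forecaster pictured both bonds still long and the alkyne only partly bent. It concluded that the transition state would be central.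

I turn to the calculation now, and I take one item at a time. The path has a single stage. The saddle point on it has a single imaginary frequency of 374i cm-1.

I begin at N6, where the optimised structure has an N6-C4 distance of 2.26 Å at the transition state. The forecast of 2.32 Å for N6-C4 was 0.06 Å too long, which counts as a hit.

I move across to N1, and the same structure has an N1-C7 distance of 2.13 Å. The forecast of 2.20 Å for N1-C7 was 0.07 Å too long, which counts as a hit.

The path ends with an N6-C4 distance of 1.37 Å at the product end of the path and an N1-C7 distance of 1.36 Å.

How far have the bonds come at the saddle point? I need a scale for that. Charges are IAO charges and bond orders are Wiberg bond orders in the IAO basis, at B3LYP-D3(BJ)/def2-SVP. On that scale I read N6-C4 with a bond order of 0.24 at the transition state and N1-C7 with a bond order of 0.31. N6-C4 has covered 19% of the way to its product bond order. N1-C7 has covered 23% of the way to its product bond order. The two forming bonds have made 21% of their change in bond order on average. The blind forecast that the transition state would be central does not hold: this is an early transition state.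

What about the bonds inside the partners? The calculation has N6-N9 with a bond order of 1.42 at the transition state, N9-N1 with a bond order of 2.13 and C4-C7 with a bond order of 2.47.

Next I look at the motion across the saddle point. Of the stretching of the two forming bonds in the imaginary mode, N6-C4 makes up 37%. The structure carries a synchronicity of 0.91 at the transition state.

Energies are all that remain. Unless something else is named, an energy here is an electronic energy at B3LYP-D3(BJ)/def2-TZVP on geometries from B3LYP-D3(BJ)/def2-SVP in the gas phase and a barrier is counted from the complex of the two partners.

I split the cost by partner. Partner A demands 19.3 kcal/mol of electronic energy to distort partner A into its transition-state shape at B3LYP-D3(BJ)/def2-SVP in the gas phase. Partner B demands 6.8 kcal/mol of electronic energy to distort partner B into its transition-state shape at B3LYP-D3(BJ)/def2-SVP in the gas phase. Against these stands an electronic interaction energy of -14.9 kcal/mol between the two distorted partners at the transition state at B3LYP-D3(BJ)/def2-SVP in the gas phase. The 19.3 kcal/mol of electronic energy to distort partner A, the 6.8 kcal/mol of electronic energy to distort partner B and the electronic interaction energy of -14.9 kcal/mol between them add up to the barrier of 11.2 kcal/mol in electronic energy above the separated molecules at B3LYP-D3(BJ)/def2-SVP in the gas phase.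

The whole step comes with a -60.9 kcal/mol reaction energy between the minima at the two ends of the path, in electronic energy at B3LYP-D3(BJ)/def2-TZVP//B3LYP-D3(BJ)/def2-SVP in the gas phase.

One height is left to read. The step has to cross a barrier of 21.5 kcal/mol above the complex of the two partners, in electronic energy at B3LYP-D3(BJ)/def2-TZVP//B3LYP-D3(BJ)/def2-SVP in the gas phase. The blind forecast of 24.0 kcal/mol for the barrier in electronic energy above the complex of the two partners at B3LYP-D3(BJ)/def2-TZVP//B3LYP-D3(BJ)/def2-SVP in the gas phase was 2.5 kcal/mol too high.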